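Which bonds change in the step `CC(=O)N(C)[C:5](=[CH2:6])[CH2:2][O:9][C:3](C(F)(F)F)=[NH:1]>>CC(=O)N(C)[C:5]([CH2:6][NH:1][C:3](C(F)(F)F)=[O:9])=[CH2:2]`, and what stands at its reacting atoms on each side?

N1-C6 has to be made and O9-C2 has to be broken. As drawn, from left to right, this step is a [3,3]-sigmatropic rearrangement of an allylic imidate to an amide (the Overman type).

The reactant is an open chain with no ring in it. Its six reacting atoms run in the order N1, C3, O9, C2, C5, C6. N1 carries one hydrogen and is double-bonded to C3, and C3 bears the trifluoromethyl group. C3 is joined by a single bond to O9, and O9 by a single bond to the methylene carbon C2. C2 is attached to C5, and C5 is double-bonded to the methylene end C6. C5 also bears a nitrogen that carries a methyl group and an acetyl group.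

N1 and C6 are the two ends of this six-atom stretch, and O9-C2 is its middle bond. The product is also an open chain, and in it the new bond N1-C6 links the methylene carbon C6 to the nitrogen. C3-O9 rises to a double bond, while N1-C3 drops to a single bond. At the other end of the stretch, C2-C5 rises to a double bond, and C5-C6 drops to a single bond. C2 is the methylene end on the product side. O9 is a carbonyl oxygen there, bonded to C3 alone, and N1 stands between C3 and C6 as an amide nitrogen.

One set of geometries, optimised at B3LYP-D3(BJ)/def2-SVP, serves both levels; a reaction energy is the difference between the reactant and the product, each at its lowest located minimum; electronic energies in the gas phase are used throughout.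

This step's reaction energy reads -22.2 kcal/mol at B3LYP-D3(BJ)/def2-SVP and -19.9 kcal/mol at ωB97M-V/def2-TZVP, a shift of +2.3 kcal/mol.

For this class (279 counted steps), shifts run from +0.6 kcal/mol to +4.7 kcal/mol in eight cases of ten, with a median of +2.6 kcal/mol; this step, one of those counted, lies inside that span.

With a further step of this class in hand, the class's rule gives that step's reaction energy at ωB97M-V/def2-TZVP as the one at B3LYP-D3(BJ)/def2-SVP plus 2.6 kcal/mol, allowing 2.1 kcal/mol (how far that span reaches from its median); such a margin covers the move from one level to the other and says nothing of the error left at the second.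

For this step the rule yields -22.2 kcal/mol plus 2.6 kcal/mol, that is -19.6 kcal/mol, where ωB97M-V/def2-TZVP gives -19.9 kcal/mol; the difference, 0.3 kcal/mol, is inside the margin.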